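`Br[C:6]([CH:3]=[CH2:2])=[CH2:7].C1CC([CH:9]=[O:1])C1`

The ring in which the bonds change has six atoms, C2, C3, C6, C7, O1 and C9, as the labels of the reaction show: `Br[C:6]([CH:3]=[CH2:2])=[CH2:7].C1CC([CH:9]=[O:1])C1>>Br[C:6]1=[CH:3][CH2:2][C@H:9](C2CCC2)[O:1][CH2:7]1`. The step drawn here, read from left to right, is a hetero-Diels-Alder reaction of a diene with a heterodienophile. The diene `[CH2:2]=[CH:3][C:6](=[CH2:7])Br` carries bromine on C6, and its two ends are C2 and C7. The heterodienophile `[O:1]=[CH:9]C1CCC1` offers C9 and O1, and a cyclobutyl group stands on C9. Two bonds form, C2-C9 and C7-O1, and they close the ring of the product. C2-C3, C6-C7 and C9-O1 each drop to a single bond, and C3-C6 rises to a double bond. The transition state is exo, with cyclobutyl as the reference group. How high is the saddle point on this path? In which kind of energy is it quoted, and from which zero is it counted? How many different numbers can bear the name of the barrier?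

A first number needs a convention: the setting, unless another is named: electronic energy, ωB97M-V/def2-TZVP//B3LYP-D3(BJ)/def2-SVP, the gas phase, with a barrier measured from the separated molecules. The calculation finds a 27.2 kcal/mol barrier at ωB97M-V/def2-TZVP//B3LYP-D3(BJ)/def2-SVP in the gas phase, in electronic energy, above the separated molecules. Zero-point energy is the next term, and with it the saddle point has a 29.1 kcal/mol barrier at ωB97M-V/def2-TZVP//B3LYP-D3(BJ)/def2-SVP in the gas phase, in electronic energy with zero-point energy, above the separated molecules. The enthalpy brings a 28.2 kcal/mol barrier at ωB97M-V/def2-TZVP//B3LYP-D3(BJ)/def2-SVP in the gas phase, in enthalpy, above the separated molecules. The free energy of activation is the difference in Gibbs free energy between the transition state and the starting point of the count, and it is the quantity that enters the rate in transition-state theory. The harmonic treatment comes out as a 42.2 kcal/mol barrier at ωB97M-V/def2-TZVP//B3LYP-D3(BJ)/def2-SVP in the gas phase, in free energy (harmonic, 1 atm), above the separated molecules. With the low modes after Grimme the figure is a 43.0 kcal/mol barrier at ωB97M-V/def2-TZVP//B3LYP-D3(BJ)/def2-SVP in the gas phase, in free energy (low modes after Grimme, 1 atm), above the separated molecules. The standard state comes next, and the two values that belong to it are a 40.3 kcal/mol barrier at ωB97M-V/def2-TZVP//B3LYP-D3(BJ)/def2-SVP in the gas phase, in free energy (harmonic, 1 M), above the separated molecules and a 41.1 kcal/mol barrier at ωB97M-V/def2-TZVP//B3LYP-D3(BJ)/def2-SVP in the gas phase, in free energy (low modes after Grimme, 1 M), above the separated molecules.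

All of these numbers start from the separated molecules. The reactant end of the path is a minimum of its own, the complex of the two partners. What becomes of the count when this complex is the zero? From the complex the climb comes out as a 29.5 kcal/mol barrier at ωB97M-V/def2-TZVP//B3LYP-D3(BJ)/def2-SVP in the gas phase, in electronic energy, above the complex of the two partners. The same zero carries a 34.1 kcal/mol barrier at ωB97M-V/def2-TZVP//B3LYP-D3(BJ)/def2-SVP in the gas phase, in free energy (harmonic, 1 atm), above the complex of the two partners.

The optimised structures come with numbers of their own. Going from electronic energy to free energy (harmonic, 1 atm) at B3LYP-D3(BJ)/def2-SVP in the gas phase raises the barrier, counted from the separated molecules, by 15.0 kcal/mol. For the two zeros, counted from the complex of the two partners the barrier in electronic energy at B3LYP-D3(BJ)/def2-SVP in the gas phase is 3.7 kcal/mol higher than counted from the separated molecules. One caution: in a basis of this size each partner borrows the other's basis functions once the two are close, which lowers the complex and the transition state by a few kcal/mol against the separated molecules (basis-set superposition).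

Where does the step lead? Its product is `BrC1=CC[C@H](C2CCC2)OC1`. The calculation finds a reaction energy of -24.8 kcal/mol at B3LYP-D3(BJ)/def2-SVP in the gas phase, in electronic energy, between the minima at the two ends of the path. The step has a reaction energy of -26.8 kcal/mol at ωB97M-V/def2-TZVP//B3LYP-D3(BJ)/def2-SVP in the gas phase, in electronic energy, between the minima at the two ends of the path.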